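`[Cl:7][C:9][Cl:5].CC(C)(C1CCC1)[C:2]#[CH:3]`

Notes to self, read the structures first. On the alkyne, C3 is the terminal carbon and carries one hydrogen. C2 is the other alkyne carbon, and next to it sits a carbon bearing two methyl groups and a cyclobutyl ring. C9 carries Cl5 and Cl7 and nothing else. As drawn: `[Cl:7][C:9][Cl:5].CC(C)(C1CCC1)[C:2]#[CH:3]>>CC(C)(C1CCC1)[C:2]1=[CH:3][C@:9]1([Cl:7])[Cl:5]`. The step drawn here, read from left to right, is an addition of a singlet carbene to an alkyne (a cyclopropene forms). Two bonds form, C9-C3 and C9-C2. C2 and C3 stay joined, by a double bond in the drawn product, and C9 keeps Cl5 and Cl7 there.

The forecaster reasoned that an electrophilic carbene would be drawn to the more substituted end, C2, probably mistaking the alkyne's polarity, since an alkyl group usually makes the terminal carbon the more nucleophilic end. It judged the large tertiary group next to C2 the stronger influence, so the open end C3 should be reached first. The forecaster expected C9-C3 to change before C9-C2. The forecaster reasoned that an alkyne should react more slowly with this carbene than an alkene would, and it expected a barrier above the complex of the two partners. It reasoned that two new bonds toward a ring should leave the transition state before the midpoint, so an early transition state was expected. The forecaster expected one stage, with a single transition state on the path.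

Now the path itself. Energies are given in electronic energy at B3LYP-D3(BJ)/def2-SVP in the gas phase, unless something else is named, and a barrier is counted from the complex of the two partners. Bond orders are Wiberg bond orders in the IAO basis. Taking C9 with C2 and C3, 2% into the stretch of the path in which the bonds change, the electronic energy at B3LYP-D3(BJ)/def2-SVP in the gas phase stands at 1.3 kcal/mol above the complex of the two partners; C9-C3 is 2.86 Å long (bond order 0.08), C9-C2 is 2.68 Å long (0.07).

Where does the transition state lie? The transition state lies at 39% of the stretch of the path in which the bonds change. The blind forecast that the transition state would be early holds: judged by how far the bond changes have come at the transition state, 25% on average (under 40% early, over 60% late), the transition state is early; the per cent of the stretch says where it lies on the way, which is another measure. Two energies belong to that saddle point. The calculation gives a barrier of 6.2 kcal/mol in electronic energy above the complex of the two partners at ωB97M-V/def2-TZVP//B3LYP-D3(BJ)/def2-SVP in the gas phase. Beside it stands a barrier of 3.3 kcal/mol in electronic energy above the complex of the two partners at B3LYP-D3(BJ)/def2-SVP in the gas phase. The blind forecast of 10.0 kcal/mol for the barrier in electronic energy above the complex of the two partners at B3LYP-D3(BJ)/def2-SVP in the gas phase came out 6.7 kcal/mol too high.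

And do C9-C3 and C9-C2 change together or one after the other? C9-C3 reaches half of its change at 57% of the stretch of the path in which the bonds change, and C9-C2 reaches half of its change at 52% of that stretch. The blind forecast that C9-C3 would change before C9-C2 along the path has the numbers leaning against it: they put C9-C2 ahead, though not by enough on every measure for a firm call. On the shape of the path, the forecast that the path would run in one stage does not hold: the path runs in two stages through a single transition state, with no minimum between them.

Now C9 with C2 and C3 again: 75% into the stretch of the path in which the bonds change, the electronic energy at B3LYP-D3(BJ)/def2-SVP in the gas phase stands at 15.5 kcal/mol below the complex of the two partners; C9-C3 is 2.09 Å long (bond order 0.74), C9-C2 is 1.55 Å long (0.92). The point at 75% of that stretch is not the path's end: its energy stands 52.9 kcal/mol above the minimum at the product end of the path. The drawn step has a -68.4 kcal/mol reaction energy in electronic energy between the minima at the two ends of the path at B3LYP-D3(BJ)/def2-SVP in the gas phase.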